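Let us put the reaction on the board and read it: `C[C:1](C)=[N+:3]=[N-:4].COC(=O)C[C:2]#[C:6]C>>COC(=O)C[C:2]1=[C:6](C)[N:4]=[N:3][C:1]1(C)C`. The molecule `C[C:1](C)=[N+:3]=[N-:4]` carries two methyl groups on C1, and N4 stands at its open end. In the partner `C[C:6]#[C:2]CC(=O)OC`, C6 carries a methyl group and C2 carries a methylene that bears the ester group. C1-C2 and N4-C6 form, so a ring of five atoms closes.

Now we make our one change. The second member takes `C[C:6]#[C:2]C(F)F`, where C6 keeps its methyl group and C2 carries a difluoromethyl group. The change sits directly on C2, one of the atoms that takes a new bond.

What would a chemist say from these drawings alone? The forecaster thought C1 would be the electron-rich end of its molecule. It reasoned that this end would react most readily with an electron-poor alkyne. The forecaster argued that the intervening methylene would insulate the ester from the triple bond. It expected the two fluorines to withdraw electron density strongly from the alkyne next door. The forecaster expected the difluoromethyl member to have the lower barrier, and it guessed a size for the gap.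

We fix the convention here: unless the sentence names something else, read every energy as electronic energy at ωB97M-V/def2-TZVP on geometries from B3LYP-D3(BJ)/def2-SVP in the gas phase and every barrier as measured from the complex of the two partners. Concerning the order of the two members, the blind forecast that the difluoromethyl member would have the lower barrier holds: the barrier in electronic energy above the complex of the two partners at ωB97M-V/def2-TZVP//B3LYP-D3(BJ)/def2-SVP in the gas phase for the difluoromethyl member, 14.5 kcal/mol, is lower than that for the (methoxycarbonyl)methyl member, 20.4 kcal/mol. The blind forecast of 2.0 kcal/mol for the gap by which the difluoromethyl member would lie below the other, both barriers taken in electronic energy above the complex of the two partners at ωB97M-V/def2-TZVP//B3LYP-D3(BJ)/def2-SVP in the gas phase, came out 3.9 kcal/mol too small. Set side by side, the barrier in electronic energy above the complex of the two partners at ωB97M-V/def2-TZVP//B3LYP-D3(BJ)/def2-SVP in the gas phase of the difluoromethyl member lies 5.9 kcal/mol below that of the (methoxycarbonyl)methyl member.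

Let us now look at the two transition states. By bond order is meant the Wiberg bond order in the IAO basis, by charge the IAO charge, at B3LYP-D3(BJ)/def2-SVP. Where on the path do we stand? The transition state is early in both members.

We start at the atom that carries the change and its new bond, C1-C2, and then we take N4-C6. The two members are about the same in the C1-C2 distance, the N4-C6 distance, the charge on C1 and the charge on N4, all at the transition state.

That leaves the two carbons of the triple bond. At C2, the charge on C2 at the transition state of the (methoxycarbonyl)methyl member, -0.12 e, is more positive than that at the transition state of the difluoromethyl member, -0.17 e. Across the triple bond at C6, the charge on C6 at the transition state of the (methoxycarbonyl)methyl member, -0.05 e, is more negative than that at the transition state of the difluoromethyl member, -0.02 e.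

Where does the step end? Here we compare the two closed rings, and the reaction energy in electronic energy between the minima at the two ends of the path at ωB97M-V/def2-TZVP//B3LYP-D3(BJ)/def2-SVP in the gas phase for the (methoxycarbonyl)methyl member, -54.9 kcal/mol, is higher than that for the difluoromethyl member, -57.9 kcal/mol.

Two further barriers belong on the board for us to hold beside the ones above. The (methoxycarbonyl)methyl member shows a barrier for the (methoxycarbonyl)methyl member of 19.1 kcal/mol in electronic energy above the complex of the two partners at B3LYP-D3(BJ)/def2-SVP in the gas phase. The difluoromethyl member shows a barrier for the difluoromethyl member of 14.0 kcal/mol in electronic energy above the complex of the two partners at B3LYP-D3(BJ)/def2-SVP in the gas phase.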